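`C[C:5]#[N+:8][CH-:7]/[CH:3]=[C:4](/Cc1ccccc1)[CH3:9]`

H9-C5 to be made, H9-C9 to be broken: you read both off the drawing, `C[C:5]#[N+:8][CH-:7]/[CH:3]=[C:4](/Cc1ccccc1)[CH3:9]>>C/[CH:5]=[N:8]/[CH:7]=[CH:3]\[C:4](Cc1ccccc1)=[CH2:9]`. The step drawn here, read from left to right, is a [1,6] shift of hydrogen from a methyl group, cis to the dipole on the far carbon of the vinyl group, to the nitrile carbon of a C-vinyl nitrile ylide, giving a 2-azatriene. What are you looking at on the left? A chain of atoms with two formal charges: C5 carries a methyl group and a triple bond to N8, N8 bears the plus charge, and C7, joined to N8, bears the minus charge and one hydrogen. C7 is joined to C3, and C3 has a double bond to C4. What sits on C4? The methyl carbon C9, which holds H9, and a benzyl group. On the right, the product has no formal charge. C5 carries the former H9 and the methyl group and has a double bond to N8. What happens along the carbon chain? C3-C7 rises to a double bond, C4-C3 drops to a single bond, and C9-C4 rises to a double bond, with C9 as a methylene end. The level is B3LYP-D3(BJ)/def2-SVP throughout, and the kind of energy is electronic; a solvent model enters by single points alone, on the geometries optimised in the gas phase; each barrier stands above the reactant at its lowest located minimum. From the gas phase to a conductor-like polarizable continuum model of toluene this step's barrier goes from 12.1 kcal/mol to 12.9 kcal/mol: a change of +0.8 kcal/mol. Taking the 166 counted steps of the class together, the median of the shifts is +0.6 kcal/mol, and +0.4 kcal/mol to +0.8 kcal/mol is the span of eight in ten; this step is one of the counted; it lies at the upper edge of that span. If a further step of this class is in question, its barrier in the gas phase plus 0.6 kcal/mol stands for the one in the conductor-like model of toluene, the margin being 0.2 kcal/mol (so far does the span reach from its median); the margin is on the shift alone, not on how true the continuum model is. For the step at hand, 12.1 kcal/mol plus 0.6 kcal/mol gives 12.7 kcal/mol, and the calculation in the conductor-like model of toluene has 12.9 kcal/mol; the gap, 0.2 kcal/mol, lies inside the margin; with nothing added the gap would be 0.8 kcal/mol.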